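Question: what barrier do the levels of theory at hand give for the step `FC(F)(F)[C:3]#[N+:4][S-:7].C1C[C:6](=[O:5])C1>>FC(F)(F)[C:3]1=[N:4][S:7][O:5][C:6]12CCC2`, and how far do they differ from one another?

Two bonds have to be made: C3-C6 forms, and S7-O5 forms. No bond is drawn as lost entirely, yet two bonds change. C6-O5 drops to a single bond, and C3-N4, triple on the left, is drawn double on the right. C3 carries the trifluoromethyl group, N4 bears the formal positive charge and S7 the formal negative one. C6 and O5 are the carbonyl atoms of the four-membered ketone. The atoms C3, N4 and S7 thus bridge the carbonyl group at both of its atoms, so a ring closes. That ring has five members, C3, N4, S7, O5 and C6, and C6 is also part of the four-membered ring of the ketone.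

As drawn, from left to right, this step is a 1,3-dipolar cycloaddition of a nitrile sulfide to a carbonyl group. This way round is computed here as a rival to the other one; whether partners of these two kinds take it in an experiment is not said here.

The saddle point and the minima on both sides were optimised at B3LYP-D3(BJ)/def2-SVP, and every other level is a single point on those structures. Two questions stay open. What barrier does each level give for this saddle point, and how far does each stand from the geometry's own level?

Barriers are counted from the separated molecules; unless something else is named they are given in electronic energy, in the gas phase, at B3LYP-D3(BJ)/def2-SVP. The geometry's own level serves as the reference and has a barrier of 12.1 kcal/mol in electronic energy above the separated molecules at B3LYP-D3(BJ)/def2-SVP in the gas phase. The next calculation yields a barrier of 15.8 kcal/mol in electronic energy above the separated molecules at M06-2X/6-31G(d)//B3LYP-D3(BJ)/def2-SVP in the gas phase. Another single point yields a barrier of 18.0 kcal/mol in electronic energy above the separated molecules at ωB97X-D/6-311+G(d,p)//B3LYP-D3(BJ)/def2-SVP in the gas phase. The remaining one yields a barrier of 16.7 kcal/mol in electronic energy above the separated molecules at ωB97M-V/def2-TZVP//B3LYP-D3(BJ)/def2-SVP in the gas phase.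

What of the whole step, from the two reactants to the spiro product `FC(F)(F)C1=NSOC12CCC2`? The geometry's own level has a reaction energy of -22.5 kcal/mol in electronic energy between the separate, relaxed molecules of the two sides at B3LYP-D3(BJ)/def2-SVP in the gas phase. The next calculation yields a reaction energy of -30.3 kcal/mol in electronic energy between the separate, relaxed molecules of the two sides at M06-2X/6-31G(d)//B3LYP-D3(BJ)/def2-SVP in the gas phase. Another single point yields a reaction energy of -24.1 kcal/mol in electronic energy between the separate, relaxed molecules of the two sides at ωB97X-D/6-311+G(d,p)//B3LYP-D3(BJ)/def2-SVP in the gas phase. The remaining one yields a reaction energy of -33.7 kcal/mol in electronic energy between the separate, relaxed molecules of the two sides at ωB97M-V/def2-TZVP//B3LYP-D3(BJ)/def2-SVP in the gas phase.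

Now the shifts, in the same sequence of levels. In electronic energy in the gas phase, the change from B3LYP-D3(BJ)/def2-SVP to M06-2X/6-31G(d)//B3LYP-D3(BJ)/def2-SVP raises the barrier, counted from the separated molecules, by 3.7 kcal/mol. Next, in electronic energy in the gas phase, the change from B3LYP-D3(BJ)/def2-SVP to ωB97X-D/6-311+G(d,p)//B3LYP-D3(BJ)/def2-SVP raises the barrier, counted from the separated molecules, by 5.9 kcal/mol. Finally, in electronic energy in the gas phase, the change from B3LYP-D3(BJ)/def2-SVP to ωB97M-V/def2-TZVP//B3LYP-D3(BJ)/def2-SVP raises the barrier, counted from the separated molecules, by 4.6 kcal/mol.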